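`C=[C:1]1C[N:9]=[C:6](N)[O:5]1`

Two groups stand at the reacting atoms of this step, an amino group on C6 and an exocyclic methylene on C1: `C=[C:1]1C[N:9]=[C:6](N)[O:5]1>>C=[C:1]1C[N:9]1[C:6](N)=[O:5]`. In this step, as in every member of its class, a carbon-nitrogen bond forms, a carbon-oxygen bond breaks, a carbon-oxygen single bond becomes a double bond and a carbon-nitrogen double bond becomes a single bond; the members are steps that start from one molecule, all from two public data sets and recomputed here. Of a structure only the changing bonds, and which of them have an atom in common, decide on membership; 9 non-hydrogen atoms is the largest member's size.

What is the reactant? It is a single molecule with a five-membered ring made of C1, a ring methylene, N9, C6 and O5, in that order round the ring. C6 and N9 share the ring's double bond, and O5 is bonded to both C6 and C1 by single bonds. Beyond its ring bonds, N9 carries no group.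

Which bonds change? C1-O5 breaks, which opens the five-membered ring at O5. C1-N9 forms, a new bond between two atoms that the ring methylene already links. C6-O5 rises to a double bond, and C6-N9 drops to a single bond. At the saddle point C1, O5, C6 and N9 make up a ring of four atoms.

What is new in the product? It has a three-membered ring made of C1, N9 and the methylene between them. C1 now bears N9 where it bore O5. N9 now bears C6 as a carbonyl carbon, and C6 bears O5 as its carbonyl oxygen beside the amino group.

Both barriers are electronic energies in the gas phase, counted from the minimum at the reactant end of the path, on geometries from B3LYP-D3(BJ)/def2-SVP.

From B3LYP/def2-SVP to B3LYP-D3(BJ)/def2-SVP this step's barrier goes from 67.0 kcal/mol to 66.6 kcal/mol: by -0.4 kcal/mol. In its class, 50 steps computed alike, the same change comes to -0.5 kcal/mol in the median and to between -1.0 kcal/mol and -0.1 kcal/mol in eight of ten: this step lies inside that span. The class's median move is small, -0.5 kcal/mol, so it is the allowance that counts; what carries over to a next step computed alike is the barrier at B3LYP/def2-SVP plus the class's median, with an allowance of 0.5 kcal/mol, as an estimate of the barrier at B3LYP-D3(BJ)/def2-SVP: the sum lay that near in eight of ten or more of the steps counted. If nothing is added, this step's barrier at B3LYP/def2-SVP is 0.4 kcal/mol off the one at B3LYP-D3(BJ)/def2-SVP; the sum with the median, 66.5 kcal/mol, is 0.1 kcal/mol off, within the allowance. This step is itself among the 50 steps counted.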